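`C=[C:6]([O:4]N)/[C:5](C)=[C:7](/C)N`

Look at the bonds around O4 in `C=[C:6]([O:4]N)/[C:5](C)=[C:7](/C)N>>C=[C:6]=[C:5](C)[C:7](C)(N)[O:4]N`: C7-O4 forms and C6-O4 breaks. The class of this step gathers steps that start from one molecule, drawn from two public data sets and recomputed alike, in each of which, as here, a carbon-oxygen bond forms, a carbon-oxygen bond breaks, a carbon-carbon single bond becomes a double bond and a carbon-carbon double bond becomes a single bond. The sorting looks at the changing bonds and at which of them share an atom, at nothing beyond in the molecule; the members hold up to 10 non-hydrogen atoms. What are you looking at in the reactant? It is an open chain of four carbons with two double bonds: one joins the methylene end to C6, the other joins C5 to C7. What sits at the reacting atoms? C6 carries O4, and O4 in turn carries an amino group. C5 bears a methyl group, and C7 bears a methyl group and a second amino group. Where does the oxygen end up? On C7, which lies two bonds along the chain from C6, by way of C5. What happens to the carbon chain in this step? C5-C7 drops to a single bond and C6-C5 rises to a double bond. At the saddle point, C5, C6, C7 and O4 form a ring of four atoms. And what is new in the product? You now have an allene unit running from the methylene end through C6 to C5, and C7 has four single bonds, one of them to O4.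
Counted from the minimum at the reactant end of the path: electronic energies, gas phase, geometries from B3LYP-D3(BJ)/def2-SVP throughout. -0.7 kcal/mol: by so much this step's barrier moves from B3LYP/def2-SVP, 56.4 kcal/mol, to B3LYP-D3(BJ)/def2-SVP, 55.7 kcal/mol. The 302 steps of its class computed alike show -0.4 kcal/mol in the median for that change, eight of ten between -1.1 kcal/mol and +0.2 kcal/mol: this step lies inside that span. A small median move, -0.4 kcal/mol: the allowance is what to mind; for a next step of this class computed alike, add the class's median to its barrier at B3LYP/def2-SVP and allow 0.7 kcal/mol either way for the barrier at B3LYP-D3(BJ)/def2-SVP: of the steps counted, eight of ten or more bear that out. Two distances for this step: 0.7 kcal/mol between its barriers at B3LYP/def2-SVP and at B3LYP-D3(BJ)/def2-SVP as they stand, 0.3 kcal/mol once the median is added (56.0 kcal/mol): the latter is within the allowance. This step is itself among the 302 steps counted.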